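`C[c:1]1[n:6][n:4][cH:8][n:11][n:10]1.CO[C:7]#[CH:3]`

A methyl group sits on C1 of `C[c:1]1[n:6][n:4][cH:8][n:11][n:10]1` and a hydrogen on C8, and `CO[C:7]#[CH:3]` carries a methoxy group on C7 and a hydrogen on C3. The product as drawn is `CO[C:7]1=[CH:3][C@@H:8]2[N:4]=[N:6][C@@:1]1(C)[N:10]=[N:11]2`. As drawn, from left to right, this step is a Diels-Alder reaction of an azine with an alkyne. The azine is a methyltetrazine, a six-membered ring of four nitrogens and two carbons. The alkyne is methoxyacetylene, an ether with a carbon-carbon triple bond on its oxygen. The product is one bicyclic molecule, with two bridgehead carbons linked by three bridges of two atoms each. C1 and C8 are those bridgeheads, and the bridges are C7 and C3, N6 and N4, and N10 and N11. Two bonds are new, C1-C7 and C8-C3, and no bond of the drawing is gone. C1-C7 joins the methyl-bearing ring carbon to the methoxy-bearing alkyne carbon, and C8-C3 joins the two carbons that carry hydrogen. C7-C3 is a triple bond in the alkyne and a double bond in the product. C1-N10, N11-C8, C1-N6 and N4-C8 each drop to a single bond, and N10-N11 and N6-N4 each rise to a double bond. In the product, C1 has C7, N6, N10 and the methyl carbon as neighbours, and C8 has C3, N4, N11 and its hydrogen. The comparison is of electronic energies in the gas phase; the geometries come from B3LYP-D3(BJ)/def2-SVP and stay the same at both levels; each reaction energy is taken between the separate, relaxed molecules of the two sides. This step's reaction energy is -45.5 kcal/mol at M06-2X/def2-TZVP and -48.9 kcal/mol at ωB97M-V/def2-TZVP, a shift of -3.4 kcal/mol. In this class, with 182 steps counted, the shift has its median at -3.1 kcal/mol; -4.0 kcal/mol to -2.2 kcal/mol holds eight of ten; this step, one of those counted, lies inside that span. With a further step of this class in hand, the class's rule gives that step's reaction energy at ωB97M-V/def2-TZVP as the one at M06-2X/def2-TZVP less 3.1 kcal/mol, usually to within 0.9 kcal/mol, as far as that span reaches from the median; it is the shift's spread that the margin measures: how near either level comes to the true value is another matter. Applied to this step, the rule turns -45.5 kcal/mol into -48.6 kcal/mol (less 3.1 kcal/mol); the calculation at ωB97M-V/def2-TZVP has -48.9 kcal/mol, a gap of 0.3 kcal/mol, inside the margin; if the 3.1 kcal/mol is left out, the gap comes to 3.4 kcal/mol.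

How often such an estimate holds was counted on some computed cases of the class; for further cases it may hold less often.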